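Let us start with what is on the board. In the dienal `C/[CH:3]=[CH:9]/[CH:4]=[CH:6]/C=O`, C3 carries a methyl group and C6 a formyl group. The partner `c1coc([CH:7]=[O:1])n1` is an aldehyde, with C7 as its carbonyl carbon, O1 as its oxygen and an oxazol-2-yl group on C7. The other member brings in `FC(F)[CH:7]=[O:1]`, with a difluoromethyl group on C7 and nothing else changed. We can write the oxazol-2-yl case out in full: `C/[CH:3]=[CH:9]/[CH:4]=[CH:6]/C=O.c1coc([CH:7]=[O:1])n1>>C[C@H:3]1[CH:9]=[CH:4][C@@H:6](C=O)[O:1][C@H:7]1c1ncco1`. Reading the labels, C3-C7 forms and C6-O1 forms, so a six-membered ring closes. C9-C4 rises to a double bond, and C3-C9, C4-C6 and C7-O1 drop to single bonds. The group we vary therefore sits directly on an atom that gains a bond.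

What would one expect from these structures alone? The difluoromethyl group should draw electron density out of the carbonyl through the sigma bonds and make C7 strongly electrophilic. The forecaster reasoned that the oxazol-2-yl group would withdraw by conjugation with the carbonyl. It thought that this delocalization would be partly lost as C7 rehybridizes. The forecaster concluded that the difluoromethyl member would have the lower barrier. It thought that both groups would withdraw and that this would limit the gap.

Energies are given in electronic energy at ωB97M-V/def2-TZVP//B3LYP-D3(BJ)/def2-SVP in the gas phase and a barrier is counted from the separated molecules, unless something else is named. The blind forecast that the difluoromethyl member would have the lower barrier holds: the barrier in electronic energy above the separated molecules at ωB97M-V/def2-TZVP//B3LYP-D3(BJ)/def2-SVP in the gas phase for the oxazol-2-yl member, 26.1 kcal/mol, is higher than that for the difluoromethyl member, 24.3 kcal/mol. On the size of the gap, the blind forecast of 3.0 kcal/mol for the gap by which the difluoromethyl member would lie below the other, both barriers taken in electronic energy above the separated molecules at ωB97M-V/def2-TZVP//B3LYP-D3(BJ)/def2-SVP in the gas phase, came out 1.2 kcal/mol too large, which counts as a hit. In the calculation, the barrier in electronic energy above the separated molecules at ωB97M-V/def2-TZVP//B3LYP-D3(BJ)/def2-SVP in the gas phase of the oxazol-2-yl member lies 1.8 kcal/mol above that of the difluoromethyl member.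

Now the two transition states, one bond at a time. The varied group stands on C7. The next bond to ask about is C3-C7. The oxazol-2-yl member shows C3-C7 measuring 2.02 Å at the transition state of the oxazol-2-yl member, and the difluoromethyl member shows C3-C7 measuring 1.99 Å at the transition state of the difluoromethyl member. Then we turn to the bond at the carbonyl oxygen. C6-O1 at the transition state of the oxazol-2-yl member, 1.97 Å, is shorter than that bond at the transition state of the difluoromethyl member, 2.07 Å.

How far have the forming bonds come? Bond orders are Wiberg bond orders in the IAO basis, at B3LYP-D3(BJ)/def2-SVP. The mean share of their change in bond order that the two forming bonds have made at the transition state of the difluoromethyl member, 42%, and that at the transition state of the oxazol-2-yl member, 46%, are about the same. At the transition state of the difluoromethyl member, C3-C7 is further along than C6-O1. How evenly do the two bonds change? The synchronicity at the transition state of the oxazol-2-yl member, 0.90, is larger than that at the transition state of the difluoromethyl member, 0.81. And where does the saddle point stand on the path? The transition state is central in both members. Where does the step end? The reaction energy in electronic energy between the separate, relaxed molecules of the two sides at ωB97M-V/def2-TZVP//B3LYP-D3(BJ)/def2-SVP in the gas phase for the difluoromethyl member, -27.2 kcal/mol, is lower than that for the oxazol-2-yl member, -21.2 kcal/mol.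

And the C6-O1 distance at the transition state, does it go with the barrier?

In this pair the lower barrier in electronic energy above the separated molecules at ωB97M-V/def2-TZVP//B3LYP-D3(BJ)/def2-SVP in the gas phase goes with the longer C6-O1 distance at the transition state.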